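In `FC(F)(F)/[CH:7]=[CH:9]/CCC/[CH:6]=[CH:2]/[CH:4]=[CH:1]/F>>FC(F)(F)[C@@H:7]1[C@H:1](F)[CH:4]=[CH:2][C@@H:6]2CCC[C@H:9]21`, a fluorine sits on C1 and a trifluoromethyl group on C7, while a chain of three methylene carbons links C6 to C9. Two bonds form, C1-C7 and C6-C9. C4-C2 rises to a double bond, and C1-C4, C2-C6 and C7-C9 each drop to a single bond. The product holds a six-membered ring fused to a five-membered ring, and at the saddle point of this path the ring fusion is trans.

As drawn, from left to right, this step is an intramolecular Diels-Alder reaction.

What should the two substituents and the tether do? The forecaster reasoned that the trifluoromethyl group would make the C7-C9 double bond electron-poor and that the fluorine on C1 would help the same pairing as a weak donor. The forecaster thought that the short tether would burden the cyclic transition structure, and that the trans arrangement would need a more twisted approach. The forecaster concluded that the barrier should sit below that of an unactivated intramolecular case. The forecaster reasoned that turning two pi bonds into two sigma bonds should release a great deal of energy, and that the fused ring system with its trans junction should give some of it back.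

How high is the climb, and in what terms? Unless something else is named, an energy here is an electronic energy at ωB97M-V/def2-TZVP on geometries from B3LYP-D3(BJ)/def2-SVP in the gas phase and a barrier is counted from the reactant at its lowest located minimum. The calculation finds a barrier of 27.9 kcal/mol above the reactant at its lowest located minimum, in electronic energy at ωB97M-V/def2-TZVP//B3LYP-D3(BJ)/def2-SVP in the gas phase. The blind forecast of 24.0 kcal/mol for the barrier in electronic energy above the reactant at its lowest located minimum at ωB97M-V/def2-TZVP//B3LYP-D3(BJ)/def2-SVP in the gas phase proved 3.9 kcal/mol too low.

What happens once vibrations are counted? The zero-point term brings a barrier of 28.7 kcal/mol above the reactant at its lowest located minimum, in electronic energy with zero-point energy at ωB97M-V/def2-TZVP//B3LYP-D3(BJ)/def2-SVP in the gas phase. Thermal terms bring a barrier of 27.2 kcal/mol above the reactant at its lowest located minimum, in enthalpy at ωB97M-V/def2-TZVP//B3LYP-D3(BJ)/def2-SVP in the gas phase. Going from electronic energy to enthalpy at B3LYP-D3(BJ)/def2-SVP in the gas phase moves the barrier, counted from the reactant at its lowest located minimum, by 0.7 kcal/mol: the two values count as about the same.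

Free energy is the next question. The harmonic treatment yields a barrier of 32.6 kcal/mol above the reactant at its lowest located minimum, in free energy (harmonic, 1 atm) at ωB97M-V/def2-TZVP//B3LYP-D3(BJ)/def2-SVP in the gas phase. Going from electronic energy to free energy (harmonic, 1 atm) at B3LYP-D3(BJ)/def2-SVP in the gas phase raises the barrier, counted from the reactant at its lowest located minimum, by 4.7 kcal/mol. The low modes, treated apart, leave a barrier of 31.2 kcal/mol above the reactant at its lowest located minimum, in free energy (low modes after Grimme, 1 atm) at ωB97M-V/def2-TZVP//B3LYP-D3(BJ)/def2-SVP in the gas phase.

A free energy for dissolved molecules refers to a standard state, a fixed concentration of each species set by convention. On that scale the calculation has a barrier of 32.6 kcal/mol above the reactant at its lowest located minimum, in free energy (harmonic, 1 M) at ωB97M-V/def2-TZVP//B3LYP-D3(BJ)/def2-SVP in the gas phase, and also a barrier of 31.2 kcal/mol above the reactant at its lowest located minimum, in free energy (low modes after Grimme, 1 M) at ωB97M-V/def2-TZVP//B3LYP-D3(BJ)/def2-SVP in the gas phase.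

From where is the count made? Every barrier so far starts at the reactant in its lowest minimum. The path itself starts at a minimum of its own, and from there comes a barrier of 24.8 kcal/mol above the minimum at the reactant end of the path, in electronic energy at ωB97M-V/def2-TZVP//B3LYP-D3(BJ)/def2-SVP in the gas phase.

Where does the step lead? The step has a reaction energy of -34.7 kcal/mol between the minima at the two ends of the path, in electronic energy at ωB97M-V/def2-TZVP//B3LYP-D3(BJ)/def2-SVP in the gas phase. It also has a reaction energy of -29.5 kcal/mol between the minima at the two ends of the path, in electronic energy at B3LYP-D3(BJ)/def2-SVP in the gas phase. The product brings a reaction energy of -37.0 kcal/mol between the reactant and the product, each at its lowest located minimum, in electronic energy at ωB97M-V/def2-TZVP//B3LYP-D3(BJ)/def2-SVP in the gas phase. The blind forecast of -38.0 kcal/mol for the reaction energy in electronic energy between the reactant and the product, each at its lowest located minimum at ωB97M-V/def2-TZVP//B3LYP-D3(BJ)/def2-SVP in the gas phase proved 1.0 kcal/mol too low, which counts as a hit.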